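`COC(=O)[C:6]1=[C:2](C(F)F)[CH2:1][S:8](=O)(=O)[CH2:3]1`

A chemist looking at this ring sees an ester group on C6 and a difluoromethyl group on C2, with those two carbons joined by the ring double bond. The sulfur S8, with its two oxygens, sits between two plain methylene carbons: C1, next to C2, and C3, next to C6. Neither methylene carbon carries a substituent. The step as drawn is `COC(=O)[C:6]1=[C:2](C(F)F)[CH2:1][S:8](=O)(=O)[CH2:3]1>>COC(=O)[C:6]([C:2](C(F)F)=[CH2:1])=[CH2:3].O=[S:8]=O`. The step drawn here, read from left to right, is a cheletropic loss of sulfur dioxide from a 3-sulfolene to a diene. Reading the two sides against each other, C1-S8 and C3-S8 break, C1-C2 and C6-C3 each rise to a double bond, and C2-C6 drops to a single bond.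

The forecaster reasoned that the two groups would affect the barrier only modestly, since they sat on the central carbons and not on the carbons that lose sulfur. It expected the ester group on C6 to help slightly through conjugation with the new C6-C3 double bond. The difluoromethyl group on C2 should mildly ease any negative charge drifting toward C1. The two central groups should also get in each other's way and give part of that help back. The forecaster concluded that the barrier should be close to that of a plain ring of the same kind. The forecaster reasoned that breaking two carbon-sulfur bonds would cost more than one new pi bond and a very stable sulfur dioxide would pay back. It expected the conjugation of diene and ester to recoup part of that cost. It expected the reaction to end uphill all the same.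

Now for numbers: unless something else is named, an energy here is an electronic energy at ωB97M-V/def2-TZVP on geometries from B3LYP-D3(BJ)/def2-SVP in the gas phase, and a barrier is counted from the reactant at its lowest located minimum. The climb to the saddle point comes out as a barrier of 35.7 kcal/mol in electronic energy above the reactant at its lowest located minimum at ωB97M-V/def2-TZVP//B3LYP-D3(BJ)/def2-SVP in the gas phase. The blind forecast of 34.0 kcal/mol for the barrier in electronic energy above the reactant at its lowest located minimum at ωB97M-V/def2-TZVP//B3LYP-D3(BJ)/def2-SVP in the gas phase came out 1.7 kcal/mol too low, which counts as a hit.

One saddle point can be quoted in several ways. Zero-point energy gives a barrier of 33.7 kcal/mol in electronic energy with zero-point energy above the reactant at its lowest located minimum at ωB97M-V/def2-TZVP//B3LYP-D3(BJ)/def2-SVP in the gas phase. Enthalpy gives a barrier of 34.0 kcal/mol in enthalpy above the reactant at its lowest located minimum at ωB97M-V/def2-TZVP//B3LYP-D3(BJ)/def2-SVP in the gas phase. The plain harmonic free energy gives a barrier of 33.1 kcal/mol in free energy (harmonic, 1 atm) above the reactant at its lowest located minimum at ωB97M-V/def2-TZVP//B3LYP-D3(BJ)/def2-SVP in the gas phase. The treatment of low modes after Grimme gives each vibration an entropy between that of a harmonic oscillator and that of a free rotor, the softer the vibration the closer to the rotor, while zero-point energy and enthalpy stay harmonic. With that treatment the calculation has a barrier of 33.3 kcal/mol in free energy (low modes after Grimme, 1 atm) above the reactant at its lowest located minimum at ωB97M-V/def2-TZVP//B3LYP-D3(BJ)/def2-SVP in the gas phase. The standard state comes last, and the harmonic treatment there gives a barrier of 33.1 kcal/mol in free energy (harmonic, 1 M) above the reactant at its lowest located minimum at ωB97M-V/def2-TZVP//B3LYP-D3(BJ)/def2-SVP in the gas phase. The low-mode treatment on that same standard state gives a barrier of 33.3 kcal/mol in free energy (low modes after Grimme, 1 M) above the reactant at its lowest located minimum at ωB97M-V/def2-TZVP//B3LYP-D3(BJ)/def2-SVP in the gas phase.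

The path ends with a reaction energy in electronic energy between the minima at the two ends of the path at ωB97M-V/def2-TZVP//B3LYP-D3(BJ)/def2-SVP in the gas phase that comes to 12.3 kcal/mol. A second calculation gives a reaction energy in electronic energy between the minima at the two ends of the path at B3LYP-D3(BJ)/def2-SVP in the gas phase that comes to 0.9 kcal/mol. The products stand at a reaction energy in electronic energy between the separate, relaxed molecules of the two sides at ωB97M-V/def2-TZVP//B3LYP-D3(BJ)/def2-SVP in the gas phase that comes to 17.7 kcal/mol. The blind forecast of 15.0 kcal/mol for the reaction energy in electronic energy between the separate, relaxed molecules of the two sides at ωB97M-V/def2-TZVP//B3LYP-D3(BJ)/def2-SVP in the gas phase came out 2.7 kcal/mol too low.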